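Let's begin with the bonds that have to be made and broken in `COc1ccc([C:5]#[N+:2][N-:3]/[CH:6]=[N:7]/C)cc1>>COc1ccc(-[c:5]2[n:7](C)[cH:6][n:3][n:2]2)cc1`. How many new bonds do you count? One: C5-N7 forms, joining the carbon that carries the aryl group to the nitrogen that carries the methyl group. And what breaks? Go along the chain from C5 through N2, N3 and C6 to N7, and you will see that every atom joined to its neighbour on the left is still joined to it on the right, so nothing breaks as drawn. The bonds in the chain do change, though. C5-N2 is a triple bond on the left and a ring bond on the right, N3-C6 gains double-bond character, and C6-N7 drops to a single bond. On the left, N2 has a positive formal charge and N3 a negative one; on the right, both charges are gone, and you have a five-membered ring of two carbons and three nitrogens. The step drawn here, read from left to right, is a ring closure of an N-imidoyl nitrile imine to a 4H-1,2,4-triazole.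

The saddle point and the minima on both sides of it were optimised at B3LYP-D3(BJ)/def2-SVP. Every other level you meet today is a single point on those geometries. So what is open? What does each of the four other levels do to the barrier, and what number does each one give for the reaction energy?

One convention comes before any number: barriers are counted from the minimum at the reactant end of the path; unless something else is named they are given in electronic energy, in the gas phase, at B3LYP-D3(BJ)/def2-SVP.

Begin with a change of basis set: in electronic energy in the gas phase, the change from B3LYP-D3(BJ)/def2-SVP to B3LYP-D3(BJ)/6-31G(d)//B3LYP-D3(BJ)/def2-SVP lowers the barrier, counted from the minimum at the reactant end of the path, by 1.3 kcal/mol. And the second basis set? In electronic energy in the gas phase, the change from B3LYP-D3(BJ)/def2-SVP to B3LYP-D3(BJ)/def2-TZVP//B3LYP-D3(BJ)/def2-SVP moves the barrier, counted from the minimum at the reactant end of the path, by 0.0 kcal/mol, which counts as about the same.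

Now the basis set stays as it was, and you swap the functional. Take this pair in turn: in electronic energy in the gas phase, the change from B3LYP-D3(BJ)/def2-SVP to PBE0-D3(BJ)/def2-SVP//B3LYP-D3(BJ)/def2-SVP moves the barrier, counted from the minimum at the reactant end of the path, by 0.2 kcal/mol, which counts as about the same. The last swap is this one: in electronic energy in the gas phase, the change from B3LYP-D3(BJ)/def2-SVP to ωB97X-D/def2-SVP//B3LYP-D3(BJ)/def2-SVP moves the barrier, counted from the minimum at the reactant end of the path, by 0.1 kcal/mol, which counts as about the same.

What are the barriers themselves? Here they are in the same order, starting from the geometry's own level: the barrier in electronic energy above the minimum at the reactant end of the path in the gas phase, always with the saddle point and the minima on both sides as optimised at B3LYP-D3(BJ)/def2-SVP, comes to 6.2 kcal/mol at B3LYP-D3(BJ)/def2-SVP, 4.9 kcal/mol at B3LYP-D3(BJ)/6-31G(d), 6.2 kcal/mol at B3LYP-D3(BJ)/def2-TZVP, 6.4 kcal/mol at PBE0-D3(BJ)/def2-SVP and 6.1 kcal/mol at ωB97X-D/def2-SVP.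

Now turn to the two ends of the path. For the step as drawn, the calculation arrives at a reaction energy of -51.7 kcal/mol in electronic energy between the minima at the two ends of the path at B3LYP-D3(BJ)/def2-SVP in the gas phase. With the two basis-set changes, you get a reaction energy of -53.3 kcal/mol in electronic energy between the minima at the two ends of the path at B3LYP-D3(BJ)/6-31G(d)//B3LYP-D3(BJ)/def2-SVP in the gas phase and a reaction energy of -49.8 kcal/mol in electronic energy between the minima at the two ends of the path at B3LYP-D3(BJ)/def2-TZVP//B3LYP-D3(BJ)/def2-SVP in the gas phase. The two functional swaps leave you with a reaction energy of -57.4 kcal/mol in electronic energy between the minima at the two ends of the path at PBE0-D3(BJ)/def2-SVP//B3LYP-D3(BJ)/def2-SVP in the gas phase and a reaction energy of -59.9 kcal/mol in electronic energy between the minima at the two ends of the path at ωB97X-D/def2-SVP//B3LYP-D3(BJ)/def2-SVP in the gas phase. Outside that comparison, ωB97M-V/def2-TZVP, which benchmarks usually find more accurate, gives this step a reaction energy of -60.0 kcal/mol on the same geometries.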